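Can you walk me through what changes in this step, atom by atom, and how far its figures carry to a further step of its class?

Start with the groups at the reacting atoms in the reaction as drawn: `CN(C)C(=O)c1cc[c:7]([O:5][C:3](C)=[S:8])cc1>>CN(C)C(=O)c1cc[c:7]([S:8][C:3](C)=[O:5])cc1`. C3 carries a methyl group, and C7 is a carbon of a benzene ring, bonded to two ring carbons. Para to C7 on that ring stands the dimethylamide group, joined through its carbonyl carbon, with two methyl groups on its nitrogen.

As drawn, from left to right, this step is a 1,3 shift of an aryl group from oxygen to sulfur in O-aryl thiono compounds.

Take the left side now. The reactant is an O-aryl thiono compound. In it, O5 is the linking atom, with one single bond to the ring at C7 and another to C3. S8 is a terminal atom, double-bonded to C3 and joined to nothing else. The neighbours of C3 on this side are the methyl carbon, O5 and S8.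

The product on the right is a thioester and an isomer of the reactant, built from the same atoms in a different connection. Here S8 is the linking atom, between the ring and C3, and O5 is the terminal atom of a carbonyl group. Neither side carries a formal charge.

Reading across the arrow, the C7-S8 bond is new on the product side, and the C7-O5 bond is gone. The O5-C3 bond rises to a double bond. The C3-S8 bond drops to a single bond.

One set of geometries, optimised at B3LYP-D3(BJ)/def2-SVP, serves both levels; all energies are electronic energies in the gas phase; reaction energies are differences between the reactant and the product, each at its lowest located minimum. From M06-2X/def2-TZVP to ωB97M-V/def2-TZVP this step's reaction energy goes from -11.2 kcal/mol to -12.3 kcal/mol, a shift of -1.1 kcal/mol. In this class, with 253 steps counted, the median shift is -1.2 kcal/mol and eight of ten fall between -1.5 kcal/mol and -1.1 kcal/mol; among those counted, this step lies at the upper end of that span. For a further step in this class, take 1.2 kcal/mol off its reaction energy at M06-2X/def2-TZVP to estimate the one at ωB97M-V/def2-TZVP, usually to within 0.3 kcal/mol, that span's farthest reach from its median; what the margin covers is the shift's spread among the counted steps, not the error of either level. For this step the rule yields -11.2 kcal/mol less 1.2 kcal/mol, that is -12.4 kcal/mol; the calculation at ωB97M-V/def2-TZVP has -12.3 kcal/mol, a gap of 0.1 kcal/mol, inside the margin; without the median shift the two values lie 1.1 kcal/mol apart.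

How often such an estimate holds was counted on some computed cases of the class; for further cases it may hold less often.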